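`Br[C:3]([CH:8]=[CH2:5])=[CH2:1].CC(C)[CH:2]=[O:6]`

What is drawn? I start there. Both reactions use the same diene, `[CH2:5]=[CH:8][C:3](=[CH2:1])Br`. Its bromine sits on C3, and C3 is joined to the methylene end C1. The other methylene end is C5, reached through C8. The second partner is an aldehyde, with carbonyl carbon C2 and oxygen O6. In one member it is `CC(C)[CH:2]=[O:6]`, in the other `[O:6]=[CH:2]C1CC1`. Two bonds form, C1-C2 and C5-O6. C3-C8 rises to a double bond. C1-C3, C5-C8 and C2-O6 drop to single bonds. The reacting atoms form a ring of six atoms, and the path is endo in both members. One thing changes: isopropyl or cyclopropyl on C2. That group stands directly on an atom that gains a bond.

What should that change do? The forecaster reasoned that the cyclopropyl ring would donate into the carbonyl and settle the aldehyde before the reaction begins. It reasoned that the bromodiene would be only modestly activated, so the aldehyde would have to act as the electron-poor partner. That donation should be lost as the carbonyl double bond is dismantled. The isopropyl group would donate less, and its two methyl groups should exact a modest penalty in the endo approach. The forecaster judged that the electronic loss in the cyclopropyl member would outweigh that penalty. The forecaster concluded that the isopropyl member should have the lower barrier. A definite size for that gap was expected too.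

Barriers are counted from the separated molecules; unless something else is named they are given in electronic energy, in the gas phase, at ωB97M-V/def2-TZVP//B3LYP-D3(BJ)/def2-SVP.

The blind forecast that the isopropyl member would have the lower barrier holds: the barrier in electronic energy above the separated molecules at ωB97M-V/def2-TZVP//B3LYP-D3(BJ)/def2-SVP in the gas phase for the isopropyl member, 24.9 kcal/mol, is lower than that for the cyclopropyl member, 27.2 kcal/mol.

On the size of the gap, the blind forecast of 1.2 kcal/mol for the gap by which the isopropyl member would lie below the other, both barriers taken in electronic energy above the separated molecules at ωB97M-V/def2-TZVP//B3LYP-D3(BJ)/def2-SVP in the gas phase, came out 1.1 kcal/mol too small, which counts as a hit.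

I write the change down from one member to the other: the barrier in electronic energy above the separated molecules at ωB97M-V/def2-TZVP//B3LYP-D3(BJ)/def2-SVP in the gas phase of the isopropyl member lies 2.3 kcal/mol below that of the cyclopropyl member.

Now the two transition states. The group stands on C2. The bond to ask about is C1-C2, then C5-O6, and then the charges on the atoms of those two bonds.

The charges are IAO charges and the bond orders are of Wiberg's kind, in the IAO basis, at B3LYP-D3(BJ)/def2-SVP.

I set the two members side by side: the two members are about the same in the C1-C2 distance, the C5-O6 distance, the charge on C1, the charge on C5, the charge on C2 and the charge on O6, all at the transition state.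

Next I place each saddle point on its path. The transition state is central in both members.

Now I go to where the step ends. The isopropyl member closes to `CC(C)[C@H]1CC(Br)=CCO1`, the cyclopropyl member to `BrC1=CCO[C@@H](C2CC2)C1`.

The reaction energy in electronic energy between the separate, relaxed molecules of the two sides at ωB97M-V/def2-TZVP//B3LYP-D3(BJ)/def2-SVP in the gas phase for the isopropyl member, -28.5 kcal/mol, is lower than that for the cyclopropyl member, -25.8 kcal/mol.

I finish with the two barriers once again: the barrier in electronic energy above the separated molecules at B3LYP-D3(BJ)/def2-SVP in the gas phase for the cyclopropyl member, 22.3 kcal/mol, is higher than that for the isopropyl member, 19.5 kcal/mol.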